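The reactant `[H]/N=[C:4](/[C:1](C)=[N:8]/C)[N:2](N)N` carries three nitrogen groups around a two-carbon core. C4 bears an imine nitrogen with its hydrogen, and it is also bonded to N2, which in turn holds two amino groups. Next to C4 stands C1, which bears a methyl group and is doubly bonded to N8; N8 itself has a methyl group.

What has to happen to reach the product `C[N:8]([C:1](C)=[C:4]=N)[N:2](N)N`? N2-N8 forms and N2-C4 breaks. N2, with its two amino groups, moves from C4 to N8, across C1. The reacting atoms N2, C4, C1 and N8 make up a ring of four atoms at the transition state.

What would one expect from these structures alone? The forecaster reasoned that a ring of this size could not keep good overlap at both ends of the migration. It thought that the lone pair on N2 would have to build the new bond while the old one is still partly intact. The forecaster judged that the new nitrogen-nitrogen bond would be weak, with lone pairs on both atoms repelling each other. It reasoned that the product would lie above the reactant in energy, so that the transition state should be late. The forecaster argued that the old bond would have to loosen before N2 could reach N8, so it expected N2-C4 to change before N2-N8. It expected no intermediate on the way, so the path should run in one stage. All these costs should make for a demanding barrier, and the forecaster committed to a value for it.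

Two conventions are needed before the path can be followed. For the energies, barriers are counted from the minimum at the reactant end of the path; unless something else is named they are given in electronic energy, in the gas phase, at B3LYP-D3(BJ)/def2-SVP. For the bonds, by bond order is meant the Wiberg bond order in the IAO basis, by charge the IAO charge.

Where do N2 and its two partners stand at the start of the stretch? In the calculation, 1% into the stretch of the path in which the bonds change, the electronic energy at B3LYP-D3(BJ)/def2-SVP in the gas phase stands at 55.9 kcal/mol above the minimum at the reactant end of the path; N2-N8 is 2.18 Å long (bond order 0.10), N2-C4 is 1.45 Å long (0.97).

How high is the top of the path? The saddle point corresponds to a barrier in electronic energy above the minimum at the reactant end of the path at B3LYP-D3(BJ)/def2-SVP in the gas phase that comes to 72.9 kcal/mol. A second level on the same geometry yields a barrier in electronic energy above the minimum at the reactant end of the path at ωB97M-V/def2-TZVP//B3LYP-D3(BJ)/def2-SVP in the gas phase that comes to 77.7 kcal/mol. On the height, the blind forecast of 48.0 kcal/mol for the barrier in electronic energy above the minimum at the reactant end of the path at B3LYP-D3(BJ)/def2-SVP in the gas phase lies 24.9 kcal/mol under the calculated value.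

Where on the path does that top lie? The transition state comes at 27% of the stretch of the path in which the bonds change. As to its position, the blind forecast that the transition state would be late does not hold: judged by how far the bond changes have come, the transition state is central.

How do the two bonds at N2 stand relative to each other? At the top, at the transition state, N2-N8 is further along than N2-C4. Over the whole path, N2-N8 reaches half of its change at 24% of the stretch of the path in which the bonds change, and N2-C4 reaches half of its change at 47% of that stretch. Turning to the sequence: the blind forecast that N2-C4 would change before N2-N8 along the path has the numbers leaning against it: they put N2-N8 ahead, though not by enough on every measure for a firm call.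

Does the path pause anywhere between its two ends? The forecast that the path would run in one stage holds: the path runs in one stage.

What remains is to look at N2 once it has arrived at N8. Near the product end, 98% into the stretch of the path in which the bonds change, the electronic energy at B3LYP-D3(BJ)/def2-SVP in the gas phase stands at 45.9 kcal/mol above the minimum at the reactant end of the path; N2-N8 is 1.43 Å long (bond order 0.96), N2-C4 is 2.26 Å long (0.09).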